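Which bonds have to be made and broken when `C1CC1[N+:2](=[CH2:7])[O-:5].FC(F)(F)[N:8]=[CH2:9]>>FC(F)(F)[N:8]1[CH2:7][N:2](C2CC2)[O:5][CH2:9]1` takes place, and what sits on the reacting atoms?

As drawn, from left to right, this step is a 1,3-dipolar cycloaddition of a nitrone to an imine. Let us go through it atom by atom. Two bonds have to be made: C7-N8 and O5-C9. No drawn bond breaks; C7-N2 drops to a single bond, and N8-C9 drops to a single bond. The nitrone `[CH2:7]=[N+:2]([O-:5])C1CC1` has a formal positive charge on N2 and a formal negative charge on O5. N2 is joined to O5 by a single bond, to C7 by a double bond, and to a cyclopropyl group; C7 is a methylene end. In the imine `[CH2:9]=[N:8]C(F)(F)F`, N8 is double-bonded to C9, a methylene end, and bears the trifluoromethyl group. The product `FC(F)(F)[N:8]1[CH2:9][O:5][N:2](C2CC2)[CH2:7]1` has a new ring of five atoms, in which C7 links N2 to N8 and C9 links O5 to N8, and N2 and O5 bear no formal charge. At the saddle point the reacting atoms form a ring of five atoms, and the shape there is exo.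

In this class two molecules meet at the saddle point; level, geometries and harmonic frequencies: B3LYP-D3(BJ)/def2-SVP, gas phase; both barriers count from the separated molecules. The energy that vibrations keep at absolute zero, the zero-point energy, differs between starting point and saddle point: that difference is added to the electronic barrier. In electronic energy the barrier is 2.8 kcal/mol, with zero-point energy 4.8 kcal/mol: this step's correction comes to +2.0 kcal/mol. The class is counted over 64 steps: their median correction is +2.0 kcal/mol, and four in five of them fall between +1.6 kcal/mol and +2.2 kcal/mol; the step told here lies inside that range. A margin of 0.4 kcal/mol around the electronic barrier plus 2.0 kcal/mol took in at least four in five of these steps: keep it for a further step. For this step the sum is 4.8 kcal/mol, the computed barrier 4.8 kcal/mol: a gap of 0.0 kcal/mol, inside the margin.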